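`CO[C:9]([O:4][CH2:3][C:6](Cl)=[CH2:5])=[CH2:1]`

What does replacing the chloro group on C6 by a trifluoromethyl group do to this rearrangement, at its barrier and at its transition state?

Both reactions share everything apart from that group. In each reactant, C9 carries a methoxy group and a methylene end, C1, and is tied through O4 to C3. C3 is bonded to C6, and C6 carries a second methylene end, C5. The chloro member starts from `[CH2:5]=[C:6](Cl)[CH2:3][O:4][C:9](=[CH2:1])OC`, with chlorine on C6, and the trifluoromethyl member starts from `[CH2:1]=[C:9](OC)[O:4][CH2:3][C:6](=[CH2:5])C(F)(F)F`, with a carbon bearing three fluorines on C6. In both, C1-C5 forms and O4-C3 breaks. C9-O4 and C3-C6 each rise to a double bond, while C1-C9 and C6-C5 each drop to a single bond. The products are `[CH2:3]=[C:6](Cl)[CH2:5][CH2:1][C:9](=[O:4])OC` and `[CH2:3]=[C:6]([CH2:5][CH2:1][C:9](=[O:4])OC)C(F)(F)F`: C9 and O4 now belong to the ester group, C1 and C5 link C9 to C6, and C3 is the new methylene end on C6. At the transition state of each member, the reacting atoms form a ring of six atoms, a chair.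

The varied group stands on C6, an atom of that ring which belongs to neither the forming nor the breaking bond. C6 lies directly between the two sites of action, bonded to C3, where O4-C3 breaks, and to C5, where C1-C5 forms. Three questions arise. How high is the barrier in each member? How do the two bonds compare at each transition state? Where does each step end?

Throughout, the level is ωB97M-V/def2-TZVP//B3LYP-D3(BJ)/def2-SVP in the gas phase and the energies are given in electronic energy, unless something else is named; a barrier is counted from the reactant at its lowest located minimum. In the calculation, going from the chloro member to the trifluoromethyl member lowers the barrier in electronic energy above the reactant at its lowest located minimum at ωB97M-V/def2-TZVP//B3LYP-D3(BJ)/def2-SVP in the gas phase by 2.9 kcal/mol, from 25.4 kcal/mol to 22.5 kcal/mol. Beside this pair stands a second one: the barrier in electronic energy above the reactant at its lowest located minimum at B3LYP-D3(BJ)/def2-SVP in the gas phase for the trifluoromethyl member, 18.5 kcal/mol, is lower than that for the chloro member, 21.3 kcal/mol.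

Now the two transition states, beginning with the forming bond. How far apart are C1 and C5 at the saddle point of each member? C1-C5 at the transition state of the trifluoromethyl member, 2.29 Å, is shorter than that bond at the transition state of the chloro member, 2.36 Å. The breaking bond comes next. How far apart are O4 and C3? O4-C3 at the transition state of the chloro member, 1.79 Å, is longer than that bond at the transition state of the trifluoromethyl member, 1.74 Å.

Distances alone leave open how far each bond has changed. Here, by bond order is meant the Wiberg bond order in the IAO basis, at B3LYP-D3(BJ)/def2-SVP. On that measure, the two members are about the same in the share of its change in bond order that C1-C5 has made and the share of its change in bond order that O4-C3 has made, all at the transition state, and the transition state is early in both members.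

Then the end of the step, with both products in hand: the reaction energy in electronic energy between the separate, relaxed molecules of the two sides at ωB97M-V/def2-TZVP//B3LYP-D3(BJ)/def2-SVP in the gas phase for the chloro member, -37.6 kcal/mol, and that for the trifluoromethyl member, -37.6 kcal/mol, are about the same.

Does the C1-C5 distance at the transition state go along with the barrier in this pair?

In this pair the lower barrier in electronic energy above the reactant at its lowest located minimum at ωB97M-V/def2-TZVP//B3LYP-D3(BJ)/def2-SVP in the gas phase goes with the shorter C1-C5 distance at the transition state.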